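`COc1ccc([C:5]#[N+:4][O-:3])cc1.CS[CH:8]=[CH2:2]`

Five atoms carry all the change in this step: O3, N4 and C5 of `COc1ccc(C#[N+][O-])cc1`, and C2 and C8 of `C=CSC`. At the saddle point these reacting atoms form a ring of five. With labels the reaction is `COc1ccc([C:5]#[N+:4][O-:3])cc1.CS[CH:8]=[CH2:2]>>COc1ccc([C:5]2=[N:4][O:3][C@@H:8](SC)[CH2:2]2)cc1`. C5 is the carbon that hangs on the methoxyphenyl ring, and O3 is the oxygen with the negative formal charge. C8 is the alkene carbon that bears the methylthio group, and C2 is the methylene end. C5-C2 forms and O3-C8 forms, so the sulfur substituent ends up on the ring carbon next to oxygen in `COc1ccc([C:5]2=[N:4][O:3][C@@H:8](SC)[CH2:2]2)cc1`. C5-N4 drops to a double bond, and C2-C8 drops to a single bond.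

As someone who makes these heterocycles and only reads such results, I want to know three things. How high is the climb to the saddle point? What comes back on ring closure? How does each number depend on the level that is named with it?

A word on conventions comes before any energy: barriers are counted from the separated molecules; unless something else is named they are given in electronic energy, in the gas phase, at B3LYP-D3(BJ)/def2-SVP. The saddle point and the minima on both sides were optimised there, and the other levels are single points on those structures.

At the geometry's own level the cycloaddition has a barrier of 6.0 kcal/mol in electronic energy above the separated molecules at B3LYP-D3(BJ)/def2-SVP in the gas phase. Ring closure comes with a reaction energy of -44.7 kcal/mol in electronic energy between the separate, relaxed molecules of the two sides at B3LYP-D3(BJ)/def2-SVP in the gas phase.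

Next is the same functional and basis set with the dispersion term left off. The calculation finds a barrier of 13.1 kcal/mol in electronic energy above the separated molecules at B3LYP/def2-SVP//B3LYP-D3(BJ)/def2-SVP in the gas phase. For that term by itself, at B3LYP-D3(BJ)/def2-SVP, in electronic energy, the D3(BJ) dispersion term lowers the barrier, counted from the separated molecules, by 7.1 kcal/mol. The product side here has a reaction energy of -37.9 kcal/mol in electronic energy between the separate, relaxed molecules of the two sides at B3LYP/def2-SVP//B3LYP-D3(BJ)/def2-SVP in the gas phase.

One further set of single points remains. It yields a barrier of 10.6 kcal/mol in electronic energy above the separated molecules at ωB97X-D/def2-SVP//B3LYP-D3(BJ)/def2-SVP in the gas phase, and alongside it a reaction energy of -50.4 kcal/mol in electronic energy between the separate, relaxed molecules of the two sides at ωB97X-D/def2-SVP//B3LYP-D3(BJ)/def2-SVP in the gas phase. Set against the geometry's own level, going from B3LYP-D3(BJ)/def2-SVP to ωB97X-D/def2-SVP//B3LYP-D3(BJ)/def2-SVP, in electronic energy in the gas phase, raises the barrier, counted from the separated molecules, by 4.6 kcal/mol.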